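Which bonds have to be made and which broken in `[CH:6]#[N+:4][CH2-:3].COC(OC)[C:8]#[CH:2]>>COC(OC)[C:8]1=[CH:2][CH:6]=[N:4][CH2:3]1`? As drawn, from left to right, this step is a 1,3-dipolar cycloaddition of a nitrile ylide to an alkyne. You need two new bonds, C6-C2 and C3-C8, and both stand on the product side. Which bonds are gone? None is lost outright, but C2-C8 drops to a double bond. Now take the left side, starting with the ylide. You have three heavy atoms in a chain: C6 carries one hydrogen and is triply bonded to N4, which bears the formal plus charge, and N4 is singly bonded to C3, a methylene end with the formal minus charge. What about its partner? It is an alkyne with one hydrogen on C2, while C8 carries a dimethoxymethyl group: a carbon with one hydrogen and two methoxy groups. What do you find on the right? You find one molecule with a five-membered ring and no formal charges. Its ring runs through C8, C2, C6, N4 and C3, and the second double bond of the ring, carbon to nitrogen, lies between C6 and N4. Both levels are run on one set of geometries, from B3LYP-D3(BJ)/def2-SVP; the energies are electronic, in the gas phase; by reaction energy is meant the difference between the separate, relaxed molecules of the two sides. This step's reaction energy reads -94.4 kcal/mol at M06-2X/def2-TZVP and -98.6 kcal/mol at ωB97M-V/def2-TZVP; the shift is -4.2 kcal/mol. In this class, with 296 steps counted, the median shift is -4.8 kcal/mol, with eight of ten between -5.7 kcal/mol and -4.2 kcal/mol; this step is among those counted and lies at the upper end of that span. For a further step of this class, take 4.8 kcal/mol off its reaction energy at M06-2X/def2-TZVP to estimate the one at ωB97M-V/def2-TZVP, with a margin of 0.9 kcal/mol, as far as that span reaches from the median; the margin is on the shift between the two levels alone, not on how accurate either level is. On this step: -94.4 kcal/mol less 4.8 kcal/mol gives -99.2 kcal/mol; the value computed at ωB97M-V/def2-TZVP is -98.6 kcal/mol; the two values lie 0.6 kcal/mol apart, inside the margin.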